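We start with what sits on the reacting atoms in `C/[CH:1]=[CH:2]/[CH2:7][O:3]/[CH:6]=[CH:9]/c1cccc(C(F)(F)F)c1>>C[C@@H:1]([CH:2]=[CH2:7])[C@H:9](c1cccc(C(F)(F)F)c1)[CH:6]=[O:3]`: C1 carries a methyl group, C9 carries an aryl ring bearing a trifluoromethyl group, and O3 links C7 to C6. Reading across the arrow, C9-C1 forms and O3-C7 breaks. In the same step C6-O3 rises to a double bond, C7-C2 rises to a double bond, C9-C6 drops to a single bond and C2-C1 drops to a single bond.

As drawn, from left to right, this step is a Claisen-type [3,3]-sigmatropic rearrangement of an allyl vinyl or allyl aryl ether, sulfide or amine.

At the transition state the reacting atoms form a ring of six atoms, in the shape of a boat. From the structures one would expect the step to release energy, because a carbon-oxygen double bond and a carbon-carbon single bond should replace a carbon-oxygen single bond and a carbon-carbon double bond. The forecaster reasoned that the aryl ring would lose its conjugation with the double bond at C9 and that this would trim the energy released. It reasoned that the two neighbouring stereocentres with their methyl and aryl groups would trim it as well. For the barrier, the forecaster judged that a boat should lie above a chair because the methyl group and the aryl ring would come closer. It expected the aryl ring at C9 to ease the barrier somewhat and the trifluoromethyl group to offset this slightly.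

Before any energy goes on the board we fix our convention: barriers are counted from the reactant at its lowest located minimum; unless something else is named they are given in electronic energy, in the gas phase, at ωB97M-V/def2-TZVP//B3LYP-D3(BJ)/def2-SVP. How high is the saddle point? The calculation finds a barrier in electronic energy above the reactant at its lowest located minimum at ωB97M-V/def2-TZVP//B3LYP-D3(BJ)/def2-SVP in the gas phase that comes to 34.1 kcal/mol. The blind forecast of 33.0 kcal/mol for the barrier in electronic energy above the reactant at its lowest located minimum at ωB97M-V/def2-TZVP//B3LYP-D3(BJ)/def2-SVP in the gas phase came out 1.1 kcal/mol too low, which counts as a hit.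

Now we walk through the kinds of energy. Zero-point energy is the vibrational energy that a molecule keeps even in the lowest state of each of its modes. With it in the count we reach a barrier in electronic energy with zero-point energy above the reactant at its lowest located minimum at ωB97M-V/def2-TZVP//B3LYP-D3(BJ)/def2-SVP in the gas phase that comes to 32.1 kcal/mol. The next line on the board is a barrier in enthalpy above the reactant at its lowest located minimum at ωB97M-V/def2-TZVP//B3LYP-D3(BJ)/def2-SVP in the gas phase that comes to 31.9 kcal/mol. For free energy we write a barrier in free energy (harmonic, 1 atm) above the reactant at its lowest located minimum at ωB97M-V/def2-TZVP//B3LYP-D3(BJ)/def2-SVP in the gas phase that comes to 33.8 kcal/mol. Treating the low modes differently, we write a barrier in free energy (low modes after Grimme, 1 atm) above the reactant at its lowest located minimum at ωB97M-V/def2-TZVP//B3LYP-D3(BJ)/def2-SVP in the gas phase that comes to 33.1 kcal/mol. The standard state is the last thing we change, and here we have a barrier in free energy (harmonic, 1 M) above the reactant at its lowest located minimum at ωB97M-V/def2-TZVP//B3LYP-D3(BJ)/def2-SVP in the gas phase that comes to 33.8 kcal/mol, beside a barrier in free energy (low modes after Grimme, 1 M) above the reactant at its lowest located minimum at ωB97M-V/def2-TZVP//B3LYP-D3(BJ)/def2-SVP in the gas phase that comes to 33.1 kcal/mol. We can take the same walk on the geometry's own functional: going from electronic energy to electronic energy with zero-point energy at B3LYP-D3(BJ)/def2-SVP in the gas phase lowers the barrier, counted from the reactant at its lowest located minimum, by 2.0 kcal/mol. Then going from electronic energy to enthalpy at B3LYP-D3(BJ)/def2-SVP in the gas phase lowers the barrier, counted from the reactant at its lowest located minimum, by 2.2 kcal/mol. Going from electronic energy to free energy (harmonic, 1 atm) at B3LYP-D3(BJ)/def2-SVP in the gas phase moves the barrier, counted from the reactant at its lowest located minimum, by 0.3 kcal/mol, which counts as about the same.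

From where do we count? The minimum at the reactant end of the path is a starting point of its own, and from it we read a barrier in electronic energy above the minimum at the reactant end of the path at ωB97M-V/def2-TZVP//B3LYP-D3(BJ)/def2-SVP in the gas phase that comes to 34.1 kcal/mol.

Where does the step lead?

We write a reaction energy in electronic energy between the minima at the two ends of the path at B3LYP-D3(BJ)/def2-SVP in the gas phase that comes to -10.4 kcal/mol.

We write a reaction energy in electronic energy between the minima at the two ends of the path at ωB97M-V/def2-TZVP//B3LYP-D3(BJ)/def2-SVP in the gas phase that comes to -13.4 kcal/mol.

We also have a reaction energy in electronic energy between the separate, relaxed molecules of the two sides at ωB97M-V/def2-TZVP//B3LYP-D3(BJ)/def2-SVP in the gas phase that comes to -13.4 kcal/mol.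

The blind forecast of -14.0 kcal/mol for the reaction energy in electronic energy between the separate, relaxed molecules of the two sides at ωB97M-V/def2-TZVP//B3LYP-D3(BJ)/def2-SVP in the gas phase came out 0.6 kcal/mol too low, which counts as a hit.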